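Which bonds have to be made and broken in `CC(=O)[C:7]#[N+:6][O-:4].C/[N:9]=[CH:5]/CCC#N>>CC(=O)[C:7]1=[N:6][O:4][C@H:5](CCC#N)[N:9]1C`, and how high is the barrier to doing it?

Two bonds have to be made, C7-N9 and O4-C5. Of the bonds already drawn, C7-N6 drops to a double bond and N9-C5 drops to a single bond. As drawn, from left to right, this step is a 1,3-dipolar cycloaddition of a nitrile oxide to an imine.

Take the nitrile oxide. Its carbon C7 carries an acetyl group and is triple-bonded to N6. N6 bears the formal positive charge and is singly bonded to O4, which bears the formal negative charge. The three atoms C7, N6 and O4 form a chain, and its two ends, C7 and O4, are the atoms that take on new partners.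

The imine is the other molecule. Its double bond runs between N9 and C5. N9 carries a methyl group. C5 carries one hydrogen and a chain of two methylene units that ends in a cyano group.

The labels give the pairing: C7, the carbon end of the nitrile oxide, joins N9, the nitrogen of the imine, and O4, the oxygen end, joins C5, the carbon of the imine. As drawn, no bond breaks: C7 stays attached to N6, and N9 stays attached to C5. N6-O4 is drawn as a single bond on both sides of the arrow.

The product holds a new five-membered ring of C7, N6, O4, C5 and N9, and the formal charges on N6 and O4 are gone. C7 bears the acetyl group, with its double bond now to N6 and a single bond to N9. N9 keeps its methyl group and has three single bonds. C5 bears the hydrogen, the cyano chain, O4 and N9, and it is drawn as a stereocentre of one configuration.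

Counted from the separated molecules; in this class two molecules meet at the saddle point; all at B3LYP-D3(BJ)/def2-SVP, geometries and harmonic frequencies too, as ideal gases at 298.15 K and 1 atm each. From electronic to Gibbs free energy a barrier adds three changes: zero-point energy, thermal enthalpy, and entropy times minus the temperature. The barrier goes from 4.4 kcal/mol in electronic energy to 19.1 kcal/mol in free energy: by +14.7 kcal/mol. The entropy term alone comes to +14.1 kcal/mol: at the saddle point two molecules move as one unit, and free motion has turned into vibration. In the 57 reactions counted for this class the median correction is +13.4 kcal/mol, four in five from +11.7 kcal/mol to +14.5 kcal/mol; here it lies over that range. Adding 13.4 kcal/mol to the electronic barrier of each of these reactions gave the one in free energy to within 1.7 kcal/mol in at least four cases in five: the margin to keep. Here: 4.4 kcal/mol plus 13.4 kcal/mol makes 17.8 kcal/mol, against 19.1 kcal/mol computed: 1.3 kcal/mol apart, inside the margin; the margin is the longer of that range's two sides from the median, so a reaction beyond the end nearer the median can still lie inside it.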